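In `CO[B:6](OC)[CH2:8][C:5]#[C:3]C#N.C[CH:7]=[O:4]>>CO[B:6](OC)[O:4][C@@H:7](C)[C:3](C#N)=[C:5]=[CH2:8]`, the bonds to be made are C3-C7 and B6-O4, and the bond to be broken is C8-B6. As drawn, from left to right, this step is a propargylboration of an aldehyde, in which the far end of the triple bond takes the carbonyl carbon over a ring of six. The boronic ester `CO[B:6]([CH2:8][C:5]#[C:3]C#N)OC` has two methoxy groups and the methylene carbon C8 on B6. C8 is joined to C5, C5 is triple-bonded to C3, and C3 bears the cyano group. The aldehyde `C[CH:7]=[O:4]` is acetaldehyde, with a hydrogen and a methyl group on the carbonyl carbon C7 and with O4 as its carbonyl oxygen. The product side holds one molecule, `[CH2:8]=[C:5]=[C:3](C#N)[C@H:7](C)[O:4][B:6](OC)OC`. Its boron B6 has three oxygen neighbours, the two methoxy oxygens and O4. This molecule is a borate ester. O4-C7 drops to a single bond, and C7 now holds O4, C3, a hydrogen and a methyl group, a stereocentre drawn with one configuration. C3-C5 is a triple bond in the boronic ester and a double bond in the product, and C5-C8 rises to a double bond. C3, C5 and C8 make up an allene, with C5 bonded to C3 and C8 alone and with C8 as its methylene end. The other end, C3, carries the cyano group and C7.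

Reaction energies are differences between the separate, relaxed molecules of the two sides; the geometries come from B3LYP-D3(BJ)/def2-SVP and stay the same at both levels; the comparison is of electronic energies in the gas phase. At B3LYP-D3(BJ)/def2-SVP this step's reaction energy is -42.5 kcal/mol; at B3LYP-D3(BJ)/def2-TZVP it is -38.2 kcal/mol, a shift of +4.3 kcal/mol. Within the class, over 34 counted steps, the shift has its median at +5.3 kcal/mol; +4.8 kcal/mol to +6.3 kcal/mol holds eight of ten; among those counted, this step lies under that span. As to a further step of the class, the class's rule gives its reaction energy at B3LYP-D3(BJ)/def2-TZVP as the one at B3LYP-D3(BJ)/def2-SVP plus 5.3 kcal/mol, give or take 1.0 kcal/mol, as far as that span reaches from the median; the margin tells how well the one level can stand in for the other in this class, not how accurate either is. Worked on this step, -42.5 kcal/mol plus 5.3 kcal/mol makes -37.2 kcal/mol; the value computed at B3LYP-D3(BJ)/def2-TZVP is -38.2 kcal/mol; 1.0 kcal/mol apart, inside the margin; since the margin is the span's longer side, a step beyond the end nearer the median can still lie inside it.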